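The reactant `[H]/N=[CH:3]/[NH:1]C(N)(N)OC` carries its reacting atoms in a short chain. C3 is the carbon of an imine group: it is doubly bonded to a terminal nitrogen that bears one hydrogen, singly bonded to N1, and holds the hydrogen H3. N1 holds the hydrogen H1 and is linked on its other side to a saturated carbon that bears two amino groups and a methoxy group. The products are `COC(N)(N)[N:1]=[C:3]=N` and `[H][H]`. Reading one side against the other gives the bonds that change. C3-H3 breaks, N1-H1 breaks, and H1-H3 forms as the bond of the departing hydrogen molecule. N1-C3 rises to a double bond, so that C3 ends with a double bond to each of its two nitrogen neighbours. H1, N1, C3 and H3 are the reacting atoms, and at the transition state they form a ring of four atoms.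

From the structures alone, the forecaster reasoned that two hydrogens on adjacent atoms would leave through one tight four-centre arrangement with a single transition state. It reasoned that such an arrangement should cost a great deal of energy, and that the groups on the saturated carbon next to N1 should matter little for that cost. The forecaster expected no gain in electronic energy from the change, so the transition state should lie late. The forecaster thought that C3 would rehybridise toward a linear arrangement, so that C3-H3 should lengthen before N1-H1. The hydrogen H3 was then expected to pick up H1 from nitrogen.

Two conventions are needed for the walk along the path. For the bonds, by bond order is meant the Wiberg bond order in the IAO basis. For the energies, what follows is electronic energy at B3LYP-D3(BJ)/def2-SVP in the gas phase wherever nothing else is named, with each barrier counted from the minimum at the reactant end of the path.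

Near the reactant end the thing to look at is the distance between the two hydrogens, set beside the two bonds that still hold them: at 6% of the stretch of the path in which the bonds change the electronic energy at B3LYP-D3(BJ)/def2-SVP in the gas phase is 48.3 kcal/mol above the minimum at the reactant end of the path, with H1-H3 at 1.54 Å (bond order 0.01), C3-H3 at 1.32 Å (0.80), N1-H1 at 1.03 Å (0.85). The next place to look is the top of the profile, with the same three contacts of the four-membered ring in view: at 46% of that stretch the energy is 91.8 kcal/mol, with H1-H3 at 1.04 Å (bond order 0.35), C3-H3 at 1.57 Å (0.35), N1-H1 at 1.34 Å (0.38). This point is the saddle point itself, and the calculation assigns to the step a 91.8 kcal/mol barrier in electronic energy above the minimum at the reactant end of the path at B3LYP-D3(BJ)/def2-SVP in the gas phase. A single-point energy on the same geometries yields a 95.7 kcal/mol barrier in electronic energy above the minimum at the reactant end of the path at ωB97M-V/def2-TZVP//B3LYP-D3(BJ)/def2-SVP in the gas phase.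

On the height of the climb, the blind forecast of 75.0 kcal/mol for the barrier in electronic energy above the minimum at the reactant end of the path at B3LYP-D3(BJ)/def2-SVP in the gas phase came out 16.8 kcal/mol too low. The blind forecast that the path would run in one stage holds: the path runs in one stage. Where the saddle point sits is the next question: the forecast that the transition state would be late does not hold: judged by how far the bond changes have come, the transition state is central. Turning to the sequence of the two bonds to hydrogen, the forecast that C3-H3 would change before N1-H1 along the path has the numbers leaning in its favour: they put C3-H3 ahead, though not by enough on every measure for a firm call.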